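`OC[C:8](/[CH:3]=[CH:5]\[CH:6]=[CH2:7])=[CH2:1]>>OC[C:8]1=[CH:3][CH:5]=[CH:6][CH2:7][CH2:1]1`

`COC(OC)[C:8](/[CH:3]=[CH:5]\[CH:6]=[CH2:7])=[CH2:1]>>COC(OC)[C:8]1=[CH:3][CH:5]=[CH:6][CH2:7][CH2:1]1`

The two reactions shown share their class: either one, taken from left to right as drawn, is a 6 pi electrocyclic ring closure.

The single change between the two structures is the group on C8: a hydroxymethyl group in the hydroxymethyl member, a dimethoxymethyl group in the dimethoxymethyl member. Hydroxymethyl is one carbon carrying a hydroxyl oxygen; dimethoxymethyl is one carbon carrying two methoxy groups. On the left-hand side of each reaction stands an open chain of six carbons, in the sequence C1, C8, C3, C5, C6, C7, with three double bonds: a triene with a methylene end at C1 and another at C7. On the right-hand side stands a ring of those six carbons with two double bonds, a cyclohexadiene. For both reactions, C7-C1 is the new bond, and it closes the ring. C8-C1, C5-C3 and C7-C6, double on the left-hand side, each drop to a single bond. C3-C8 and C6-C5, single on the left-hand side, each rise to a double bond. On the left-hand side the group stands on C8, a chain atom whose bonds change, and C8 is bonded to C1, one end of the new bond. On the right-hand side it stands on C8 as a ring atom, double-bonded to C3 and single-bonded to C1.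

A difference of 1.0 kcal/mol or less is too close to call; above that, the lower reaction energy is the more negative or less positive one; the four reaction energies are electronic energies, computed for the gas phase; one definition serves both members: right-hand side less left-hand side, taken between the reactant and the product, each at its lowest located minimum; at neither level is a structure relaxed again: reactants and products stand as optimised at B3LYP-D3(BJ)/def2-SVP.

Taken at B3LYP-D3(BJ)/def2-SVP, the reaction energy is -20.1 kcal/mol in the hydroxymethyl member's case and -21.9 kcal/mol in the dimethoxymethyl member's; the two differ by 1.8 kcal/mol, with the dimethoxymethyl member the lower.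

The hydroxymethyl member's reaction energy at B3LYP-D3(BJ)/def2-TZVP amounts to -17.5 kcal/mol, the dimethoxymethyl member's to -19.1 kcal/mol; the dimethoxymethyl member's reaction energy is the lower of the two, by 1.6 kcal/mol.

The dimethoxymethyl member's reaction energy less the hydroxymethyl member's equals the energy of an exchange on paper, in which the dimethoxymethyl member's reaction runs forwards and the hydroxymethyl member's backwards.

The shifts from B3LYP-D3(BJ)/def2-SVP to B3LYP-D3(BJ)/def2-TZVP are +2.6 kcal/mol (the hydroxymethyl member) and +2.8 kcal/mol (the dimethoxymethyl member): the difference goes from -1.8 kcal/mol to -1.6 kcal/mol, a change of 0.2 kcal/mol.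

For 108 pairs from 88 reactions of the class, one reaction energy shifts by 3.0 kcal/mol and a pair's difference by 0.5 kcal/mol (median sizes); in eight pairs out of ten the difference changes by 0.8 kcal/mol at most; of 81 pairs with a lower member at B3LYP-D3(BJ)/def2-SVP, that member is still the lower at B3LYP-D3(BJ)/def2-TZVP in 63, the other one in none, and the call is too close in 18; that count includes this pair.

Looking ahead to the next pair of this class, take the difference at B3LYP-D3(BJ)/def2-TZVP to be its value at B3LYP-D3(BJ)/def2-SVP: within 0.8 kcal/mol of that value eight times out of ten; of the 81 ranked pairs the ranking survives in 63; the 0.5 kcal/mol of a difference compares with 3.0 kcal/mol for a reaction energy on its own: at least double; what is measured is the change of level, not the error of either level.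

The rule, applied to this pair, misses by 0.2 kcal/mol, within the 0.8 kcal/mol allowed; the ranking is the same both times: the dimethoxymethyl member lies lower at B3LYP-D3(BJ)/def2-SVP and at B3LYP-D3(BJ)/def2-TZVP.

How often such an estimate holds was counted on some computed cases of the class; for further cases it may hold less often.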